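Start with the groups that hang on the reacting atoms in `CC[N+:5](=[CH2:3])[O-:4].NC(=O)[CH:8]=[CH2:2]>>CC[N:5]1[CH2:3][C@@H:8](C(N)=O)[CH2:2][O:4]1`. The step drawn here, read from left to right, is a 1,3-dipolar cycloaddition of a nitrone to an alkene. The nitrone is the left-hand molecule. Its nitrogen, N5, carries an ethyl group and a formal positive charge. O4 holds the matching formal negative charge, and C3 is a methylene end, double-bonded to N5. The alkene is the right-hand molecule, and its two carbons differ: C2 is a plain methylene end, while C8 has one hydrogen and carries the carbamoyl group, a primary amide joined through its carbonyl carbon. On the right of the arrow stands one neutral molecule, a saturated five-membered ring with nitrogen and oxygen side by side. Reading the labels across the arrow, two new bonds make that ring: C3-C8 forms between the methylene end of the nitrone and the substituted alkene carbon, and O4-C2 forms between the nitrone oxygen and the methylene end of the alkene. The double bond C3-N5 drops to a single bond, and the double bond C8-C2 drops to a single bond. The formal charges on N5 and O4 are gone in the product. C8, with its carbamoyl group, is a stereocentre in the product, drawn as one configuration. The geometries, the harmonic frequencies and the energies all come from one level, B3LYP-D3(BJ)/def2-SVP in the gas phase; a reaction energy here is the product side's energy less the reactant side's, taken between the separate, relaxed molecules of the two sides; throughout this class two molecules become one. The electronic reaction energy of this step, -32.4 kcal/mol, becomes -27.6 kcal/mol with zero-point energy: the correction amounts to +4.8 kcal/mol. Zero-point energy is what vibrations hold even at absolute zero; one molecule made from two has more vibrations than the two had together. Whatever the class, over 22,029 computed steps in which two molecules become one, the largest with 28 non-hydrogen atoms, the middle one of the corrections is +4.5 kcal/mol; four in five stay between +3.4 kcal/mol and +5.6 kcal/mol; for a similar step of a class not counted here: add 4.5 kcal/mol to its electronic reaction energy; margin 1.1 kcal/mol. That count is mostly of cycloadditions, though, and a whole class of any kind can lie outside its margin. For the 494 steps counted in this class alone the correction has a median of +4.2 kcal/mol and spans +3.6 kcal/mol to +4.7 kcal/mol in four cases of five; this step lies over that range. On a further step of the class the estimate of the reaction energy with zero-point energy is its electronic reaction energy plus 4.2 kcal/mol, give or take 0.6 kcal/mol, as far as that range reaches from the median; the two margins come from how far the corrections scatter; the error of the level itself is in neither. Here the rule by the count of molecules yields -27.9 kcal/mol and the calculation -27.6 kcal/mol: a gap of 0.3 kcal/mol, inside that rule's margin of 1.1 kcal/mol. With the class's median instead, -32.4 kcal/mol plus 4.2 kcal/mol makes -28.2 kcal/mol, 0.6 kcal/mol away from the computed -27.6 kcal/mol, inside the class's margin of 0.6 kcal/mol; here the coarser rule comes nearer; a step beyond the end of the class's range that lies nearer the median can still lie inside the class's margin, which is that range's longer side.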